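Question: how high is the barrier of the step `COC(=O)C[C:5]1=[CH:9][C@@H:4]2O[C@H:3]1[CH:6]=[CH:2]2>>COC(=O)C[C:5]#[CH:9].o1[cH:4][cH:2][cH:6][cH:3]1`, and what number does each way of counting it give?

Start with the drawn reactant. C5 carries a methylene group that leads on to a methyl ester, while C9 carries only a hydrogen. C5 and C9 share one ring double bond, and C2 and C6 share the other. The bridgehead carbons C3 and C4 are each bonded to the bridging oxygen, with C3 joined to C5 and C4 joined to C9. Two bonds must break, C3-C5 and C4-C9. C5-C9 rises to a triple bond, and the ring that keeps the oxygen becomes furan.

As drawn, from left to right, this step is a retro-Diels-Alder loss of an alkyne from a 7-oxanorbornadiene to a furan.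

The forecaster reasoned that the pinched angles at the bridgeheads should favour the retro direction. It reasoned that furan would recover its ring stabilisation only on fragmentation. The forecaster pictured a transition state with both bonds partly broken and much of that stabilisation already regained, which should keep the barrier down. The forecaster argued that the triple bond would be a poor return on the two single bonds lost, so the step should still cost electronic energy.

What does the calculation give? The level is ωB97M-V/def2-TZVP//B3LYP-D3(BJ)/def2-SVP in the gas phase and the energies are given in electronic energy, unless something else is named; a barrier is counted from the reactant at its lowest located minimum. The answer begins with the bare electronic energy, where the calculation arrives at a barrier in electronic energy above the reactant at its lowest located minimum at ωB97M-V/def2-TZVP//B3LYP-D3(BJ)/def2-SVP in the gas phase that comes to 41.9 kcal/mol. The blind forecast of 29.0 kcal/mol for the barrier in electronic energy above the reactant at its lowest located minimum at ωB97M-V/def2-TZVP//B3LYP-D3(BJ)/def2-SVP in the gas phase lies 12.9 kcal/mol under the calculated value.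

Now the same saddle point is counted in other kinds of energy, one at a time. Zero-point energy comes next, with a barrier in electronic energy with zero-point energy above the reactant at its lowest located minimum at ωB97M-V/def2-TZVP//B3LYP-D3(BJ)/def2-SVP in the gas phase that comes to 39.4 kcal/mol. The enthalpy of activation is the enthalpy difference between the saddle point and the reactant, which takes in the zero-point energy, the thermal energy and the pressure-volume term. For this kind of energy the calculation has a barrier in enthalpy above the reactant at its lowest located minimum at ωB97M-V/def2-TZVP//B3LYP-D3(BJ)/def2-SVP in the gas phase that comes to 39.9 kcal/mol. Free energy follows, with a barrier in free energy (harmonic, 1 atm) above the reactant at its lowest located minimum at ωB97M-V/def2-TZVP//B3LYP-D3(BJ)/def2-SVP in the gas phase that comes to 38.4 kcal/mol. The treatment of the low modes is the next choice, and it brings a barrier in free energy (low modes after Grimme, 1 atm) above the reactant at its lowest located minimum at ωB97M-V/def2-TZVP//B3LYP-D3(BJ)/def2-SVP in the gas phase that comes to 38.7 kcal/mol. The standard state is the final choice, and here the calculation has a barrier in free energy (harmonic, 1 M) above the reactant at its lowest located minimum at ωB97M-V/def2-TZVP//B3LYP-D3(BJ)/def2-SVP in the gas phase that comes to 38.4 kcal/mol beside a barrier in free energy (low modes after Grimme, 1 M) above the reactant at its lowest located minimum at ωB97M-V/def2-TZVP//B3LYP-D3(BJ)/def2-SVP in the gas phase that comes to 38.7 kcal/mol.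

So far every barrier has been counted from the reactant at its lowest located minimum. The minimum at the reactant end of the path is a starting point of its own, and from it the calculation reports a barrier in electronic energy above the minimum at the reactant end of the path at ωB97M-V/def2-TZVP//B3LYP-D3(BJ)/def2-SVP in the gas phase that comes to 41.9 kcal/mol.

Where does the step lead? The path ends with a 10.7 kcal/mol reaction energy in electronic energy between the minima at the two ends of the path at ωB97M-V/def2-TZVP//B3LYP-D3(BJ)/def2-SVP in the gas phase. The path also carries a 7.1 kcal/mol reaction energy in electronic energy between the minima at the two ends of the path at B3LYP-D3(BJ)/def2-SVP in the gas phase. The two sides have a 16.3 kcal/mol reaction energy in electronic energy between the separate, relaxed molecules of the two sides at ωB97M-V/def2-TZVP//B3LYP-D3(BJ)/def2-SVP in the gas phase. The blind forecast of 9.0 kcal/mol for the reaction energy in electronic energy between the separate, relaxed molecules of the two sides at ωB97M-V/def2-TZVP//B3LYP-D3(BJ)/def2-SVP in the gas phase lies 7.3 kcal/mol under the calculated value.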